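The bonds to be made and broken in `C[C:6]1([CH3:2])NC[C:1]1=O>>C[C:6](NC[CH:1]=O)=[CH2:2]` are three: C1-H2 forms, C2-H2 and C6-C1 break. A carbon-hydrogen bond forms, a carbon-carbon bond breaks, a carbon-hydrogen bond breaks and a carbon-carbon single bond becomes a double bond: this pattern the step shares with the other members of its class, steps that start from one molecule, all from two public data sets, all recomputed alike. Of a structure only the changing bonds, and which of them have an atom in common, decide on membership; 10 non-hydrogen atoms is the largest member's size.

What is the reactant? `C[C:6]1([CH3:2])NC[C:1]1=O` is an azetidinone, a four-membered ring of one nitrogen and three carbons. Round the ring stand C6, the nitrogen with its one hydrogen, an unlabelled methylene carbon, and the carbonyl carbon C1, which is bonded back to C6.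

What sits at the reacting atoms? C6 is a quaternary carbon: it bears the ring nitrogen, C1 and two methyl groups. One of those methyl groups is C2, and H2 is one of its three hydrogens. C1 bears the carbonyl oxygen, C6 and the ring methylene carbon, and it has no hydrogen of its own.

Where does the ring give way? It opens at C6-C1, the bond between the quaternary carbon and the carbonyl carbon.

What is new in the product? `[CH2:2]=[C:6](C)NC[CH:1]=O` is an open chain. C1 now bears the former H2 and is an aldehyde carbon. C2-C6 rises to a double bond, with C2 a methylene end and C6 bearing the nitrogen and the other methyl group.

Geometries from B3LYP-D3(BJ)/def2-SVP; on them electronic energies in the gas phase, barriers from the minimum at the reactant end of the path. From B3LYP-D3(BJ)/def2-SVP to ωB97M-V/def2-TZVP this step's barrier goes from 75.4 kcal/mol to 78.4 kcal/mol: by +3.0 kcal/mol. The 309 steps of its class computed alike show +2.7 kcal/mol in the median for that change, eight of ten between +0.1 kcal/mol and +5.4 kcal/mol: this step lies inside that span. The rule to carry over to a next step of this class computed alike: barrier at B3LYP-D3(BJ)/def2-SVP plus the class's median gives the barrier at ωB97M-V/def2-TZVP, within 2.7 kcal/mol for eight of ten or more of the steps counted. Left as it stands, this step's 75.4 kcal/mol at B3LYP-D3(BJ)/def2-SVP lies 3.0 kcal/mol from its barrier at ωB97M-V/def2-TZVP; the class's median added gives a sum of 78.1 kcal/mol, 0.3 kcal/mol away: within the allowance. The 309 steps counted include this step.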